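The bonds to be made and broken are read off the labelled atoms of `COC(=O)[C:4]1=[CH:6][C@H:2]2[C@@](C)([N+](=O)[O-])C[C@@H:8]1[O:5][C:3]2=O>>COC(=O)[C:4]1=[CH:8]C[C@](C)([N+](=O)[O-])[CH:2]=[CH:6]1.O=[C:3]=[O:5]`: C2-C3 and C8-O5 break, and no new pair of atoms is joined. As drawn, from left to right, this step is a retro-Diels-Alder loss of carbon dioxide from the bicyclic adduct of a 2-pyrone and an alkene. The reactant is a bicycle with C2 and C8 as its bridgeheads, each carrying one hydrogen. Three two-atom bridges join these bridgeheads. The first is C6 and C4, linked by a double bond, with one hydrogen on C6 and the methyl ester group on C4. The second is a pair of ring carbons: the one bonded to C2 bears a methyl group and a nitro group, and the one bonded to C8 is a methylene carbon. The third is C3 and O5: C3 is a carbonyl carbon bonded to C2, and O5 is the ring oxygen bonded to C8. With the third bridge gone, the remaining six carbons form the ring of the product, a cyclohexadiene. In that ring, C2-C6 rises to a double bond, C4-C8 rises to a double bond, and C6-C4 drops to a single bond. O5-C3 rises to a double bond, and C3 departs with its two oxygens as carbon dioxide. Every barrier is taken from the reactant at its lowest located minimum; a solvent model enters by single points alone, on the geometries optimised in the gas phase; the level is B3LYP-D3(BJ)/def2-SVP throughout, and the kind of energy is electronic. This step's barrier stands at 31.3 kcal/mol in the gas phase and at 30.8 kcal/mol in a conductor-like polarizable continuum model of toluene: a change of -0.5 kcal/mol. Taking the 400 counted steps of the class together, the shift of the barrier has -0.9 kcal/mol as its median and -1.2 kcal/mol to -0.3 kcal/mol as the span of eight in ten; this step is one of the counted; it lies within that span. For a further step that belongs to this class, the barrier in the gas phase less 0.9 kcal/mol serves as the estimate of the one in the conductor-like model of toluene; that estimate has a margin of 0.6 kcal/mol, the farthest that the span runs from its median; the margin speaks of the shift alone and leaves open whether the continuum model is right; more than half of the median shift is margin here (0.6 kcal/mol of 0.9 kcal/mol): the direction carries to a further step, the size much less so. With this step's own numbers the rule reads 31.3 kcal/mol less 0.9 kcal/mol, or 30.4 kcal/mol, beside 30.8 kcal/mol computed in the conductor-like model of toluene; the gap, 0.4 kcal/mol, lies inside the margin; had nothing been taken off, 0.5 kcal/mol would lie between the two.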